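What happens to the atoms in this step, and what can be said about its barrier?

Begin with what the drawing puts on the reacting atoms: `[BH3-:1][NH3+:7].C[C:9](C)=[N:3]c1ccccc1F>>[BH2:1][NH2:7].C[CH:9](C)[NH:3]c1ccccc1F`.

As drawn, from left to right, this step is a transfer of two hydrogens from an amine borane to an imine.

In the amine borane, B1 and N7 are bonded to each other. B1 carries three hydrogens, H1 among them, and a formal negative charge. N7 carries three hydrogens, H7 among them, and a formal positive charge. In the imine, C9 bears two methyl groups and a double bond to N3. N3 bears a benzene ring, and that ring has a fluorine on the carbon next to the one bonded to N3.

Now follow the two hydrogens. H7 passes from N7 to N3: H7-N7 breaks and H7-N3 forms. H1 passes from B1 to C9: B1-H1 breaks and H1-C9 forms. C9-N3 drops to a single bond.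

The boron product has two hydrogens on B1, two hydrogens on N7, and no formal charges. In the other product, C9 bears two methyl groups, the former H1 and N3, and N3 bears the former H7, C9 and the ring.

A barrier is counted from the separated molecules; every barrier here is an electronic energy at B3LYP-D3(BJ)/def2-SVP; the structures are the gas-phase ones throughout, and a solvent model is laid on them in single-point calculations.

The barrier of this step is 4.8 kcal/mol in the gas phase, 10.9 kcal/mol in a conductor-like polarizable continuum model of toluene: the change of medium shifts the barrier by +6.1 kcal/mol.

Taking the 117 counted steps of the class together, this change of medium moves the barrier by +5.2 kcal/mol in the median; +3.7 kcal/mol to +6.1 kcal/mol covers eight of ten steps; this step is one of the counted; it lies at the upper edge of that span.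

Turning to a further step of this class, add 5.2 kcal/mol to its barrier in the gas phase to estimate the one in the conductor-like model of toluene; the margin on that is 1.5 kcal/mol, the span's greatest distance from the median; no error of a continuum model is in that margin, only the spread of the shift.

Worked through for this step, 4.8 kcal/mol plus 5.2 kcal/mol equals 10.0 kcal/mol; the barrier computed in the conductor-like model of toluene is 10.9 kcal/mol, a distance of 0.9 kcal/mol, inside the margin; had nothing been added, 6.1 kcal/mol would lie between the two. B3LYP-D3(BJ)/def2-SVP puts this step's gas-phase barrier too low: on the same geometries ωB97M-V/def2-TZVP gives 13.3 kcal/mol.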